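We begin with the bonds in play, and we write the whole step on the board: `O=S(=O)(C[C:6](c1cc2ccccc2o1)=[O:3])c1ccccc1.[FeH2:1]<-1<-2(<-[C-]#[O+])<-[NH:9](CC[P:7]2(C)C)CC[P:4]1(C)C>>[FeH+:1]<-1<-2(<-[P:7](C)(C)CC[NH:9]2CC[P:4]1(C)C)<-[C-]#[O+].O=S(=O)(C[C@@H:6](c1cc2ccccc2o1)[O-:3])c1ccccc1`. By the drawing, C6-H1a forms, and Fe1-H1a breaks. What happens here is a hydride transfer from iron to a carbonyl carbon, which gives an ion pair. At the start Fe1 holds carbon monoxide and an amine pincer with two dimethylphosphino arms, and beside these ligands we read the hydrides H1a and H1b. Behind the energies and coordinates stands the neural network potential OrbMol v2. All three points were computed with paired spins, as a singlet. Arrows in the drawing mark ligands that give both electrons of the bond. At the start the two drawn molecules form one complex. We see C6 as the ketone carbon, bearing O3, a benzofuranyl ring and a methylene group that leads to the phenylsulfonyl group, while the amine nitrogen N9 carries H9.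

The forecaster was given the drawing, the kind of step, the method and a note on the starting form, and no number. The forecaster read the start as a neutral iron dihydride with H1a opposite H1b, two hydrides that weakened each other, which left Fe1-H1a labile and H1a strongly hydridic. It took the electron-rich phosphine arms and the amine as pushing further density onto iron, with only the single carbon monoxide pulling much back. The forecaster judged the ketone a good acceptor, its sulfonyl group making C6 more electrophilic while the benzofuranyl ring gave back a little. H9 on N9 was expected to hold O3 by a hydrogen bond, ordering the approach from outside the metal's sphere, easing the growing alkoxide and anchoring the ion pair. Against this stood the charge separation, which nothing around the pair could pay for, and the forecaster placed the saddle later than the driving force alone suggested. It reasoned that the small methyl groups left the hydride exposed, though the ketone's large substituents needed some reorientation. From all this the forecaster expected a modest barrier and a saddle somewhat early to central, with the new carbon-hydrogen contact still long.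

Now we turn to the calculation. OrbMol v2 imitates ωB97M-V/def2-TZVPD; a small network trained at that level on similar steps corrected the electronic energies. The electronic energies contain no zero-point energy, while a hydrogen moves in this step. Barriers count from the starting minimum, as gas-phase electronic energy. We find a saddle point 4.9 kcal/mol above the start. The start is one located arrangement of the partners, in one conformer, which need not be the lowest. The guess for the barrier, 9.0 kcal/mol, proved 4.1 kcal/mol too high. End minus start comes to 0.8 kcal/mol, and the two count as level.

Next we mark the atoms around the moving hydrogen. C6-H1a is 1.60 Å at the top, and at the top Fe1-H1a stands at 1.65 Å. For C6-H1a in the transition state the forecast was 1.65 Å, 0.05 Å too long, and the guess of 1.66 Å for Fe1-H1a at the transition state was 0.01 Å too long. We then add the amine contact to the sketch. O3···H9 is 2.21 Å at the top, and at the top N9-H9 reads 1.02 Å. O3-C6 is 1.24 Å at the top. We finish this sketch with the ligands that stay on iron. Fe1-H1b stands at 1.54 Å at the top, and Fe1-P7 is 2.20 Å at the top. At the top Fe1-P4 is 2.17 Å.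

On the last frame the drawing gives C6 its hydrogen, leaves O3 as an alkoxide and makes iron a cation. At the end H9 is still on N9 and holds O3, and the two ions lie together as a pair. At the end H1a still bridges to Fe1, a contact that is not drawn. No bond lengths are given for the start and the end, as too few were checked.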